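`Fc1ccc([C@@H:3]2[CH2:5][CH:1]=[N:9]2)cc1>>Fc1ccc(/[CH:3]=[N:9]/[CH:1]=[CH2:5])cc1`

`N#CC[C@@H:3]1[CH2:5][CH:1]=[N:9]1>>N#CC/[CH:3]=[N:9]/[CH:1]=[CH2:5]`

One class holds both reactions shown: taken from left to right as drawn, either one is a four-electron ring opening of a 1-azetine.

The 4-fluorophenyl member and the cyanomethyl member share one skeleton: on the left-hand side of each stands a four-membered ring of one nitrogen atom and three carbon atoms, and on the right-hand side an open chain. In the ring, C1 carries the double bond to N9, the methylene carbon C5 lies between C1 and C3, and C3 is joined to N9 by a single bond. In the chain, the atoms run C3, N9, C1, C5, with C5 as the terminal carbon. The bond C5-C3 breaks. C5-C1 rises to a double bond, N9-C3 rises to a double bond, and C1-N9 drops to a single bond. The one group that is changed stands on C3 on each side, directly on an atom whose bonds change. In the 4-fluorophenyl member it is a fluorinated benzene ring, bound to C3 through a ring carbon, with the fluorine atom para to that carbon. In the cyanomethyl member it is a methylene carbon bound to C3 and bearing the cyano group. The neighbours of the group's attachment point are N9 and C5 on the left-hand side, and N9 alone on the right-hand side.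

Reaction energies are ranked with their signs, the more negative being the lower, and not ranked at 1.0 kcal/mol or less apart; one definition serves both members: right-hand side less left-hand side, taken between the reactant and the product, each at its lowest located minimum; the same structures, optimised at B3LYP-D3(BJ)/def2-SVP, are used for both kinds of energy, and the harmonic frequencies come from that level; what is compared throughout is the reaction energy at B3LYP-D3(BJ)/def2-SVP in the gas phase; the zero-point-corrected energy of a molecule is its electronic energy together with what its harmonic vibrations hold at absolute zero.

Taken in electronic energy, the reaction energy is -16.2 kcal/mol in the 4-fluorophenyl member's case and -8.4 kcal/mol in the cyanomethyl member's: the 4-fluorophenyl member is lower in reaction energy by 7.8 kcal/mol.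

The 4-fluorophenyl member has a reaction energy of -17.0 kcal/mol in the zero-point-corrected energy, the cyanomethyl member one of -9.7 kcal/mol: the 4-fluorophenyl member is lower in reaction energy by 7.3 kcal/mol.

On paper, the cyanomethyl member's reaction forwards and the 4-fluorophenyl member's backwards add up to an exchange, whose energy is the cyanomethyl member's reaction energy less the 4-fluorophenyl member's.

The step from electronic energy to the zero-point-corrected energy changes the reaction energy of the 4-fluorophenyl member by -0.8 kcal/mol and that of the cyanomethyl member by -1.3 kcal/mol: the difference goes from +7.8 kcal/mol to +7.3 kcal/mol, a change of 0.5 kcal/mol.

The count for this class covers 313 pairs built from 264 reactions: the median shift of a reaction energy is 0.9 kcal/mol in size, the median change of a difference 0.2 kcal/mol; eight in ten differences change by 0.3 kcal/mol or less; 232 pairs can be ranked in electronic energy, and in the zero-point-corrected energy the ranking is unchanged in 228, reversed in none and lost, as too close, in 4; that count includes this pair.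

For one more pair from the class, the difference in electronic energy is kept as the estimate in the zero-point-corrected energy, with 0.3 kcal/mol either way covering eight cases out of ten; of the 232 ranked pairs the ranking survives in 228; for a single reaction energy the median shift is 0.9 kcal/mol, two times the difference's 0.2 kcal/mol or more; the counts compare one setting with the other and give no verdict on the harmonic treatment.

The rule, applied to this pair, misses by 0.5 kcal/mol, outside the 0.3 kcal/mol allowed; in electronic energy as in the zero-point-corrected energy, the lower reaction energy belongs to the 4-fluorophenyl member.

How often such an estimate holds was counted on some computed cases of the class; for further cases it may hold less often.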